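`C/[CH:2]=[N:4]/[C:8](O)=[CH:1]\C`

What has to happen to C2-C1, C8-C1, C8-N4 and C2-N4 in the step `C/[CH:2]=[N:4]/[C:8](O)=[CH:1]\C>>C[CH:2]1[N:4]=[C:8](O)[CH:1]1C`, and where does its barrier stand among the steps of its class?

The class of this step gathers steps that start from one molecule, drawn from a public data set and recomputed alike, in each of which, as here, a carbon-carbon bond forms, a carbon-nitrogen single bond becomes a double bond, a carbon-carbon double bond becomes a single bond and a carbon-nitrogen double bond becomes a single bond. The class takes in which changing bonds share an atom and leaves out all else in a structure; in size the members go up to 10 non-hydrogen atoms.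

The bond to make is C2-C1, between two carbons that share no bond in the reactant, and it is the one bond of the step that forms. No bond breaks outright: C8-C1 drops to a single bond, C2-N4 drops to a single bond, and C8-N4 rises to a double bond. The reactant is one open chain in which C2 and N4 share a double bond, N4 and C8 a single bond, and C8 and C1 a double bond. C2 carries a methyl group and a hydrogen, C1 likewise a methyl group and a hydrogen, and C8, the carbon between N4 and C1, carries a hydroxyl group. N4 bears no hydrogen and no group beyond its bonds to C2 and C8. The product is a four-membered ring of three carbons and one nitrogen, closed by C2-C1. C2 and C1 are now saturated ring carbons, and C8 is the ring carbon with the hydroxyl group and the double bond to N4.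

Both barriers are electronic energies in the gas phase, counted from the minimum at the reactant end of the path, on geometries from B3LYP-D3(BJ)/def2-SVP. -0.8 kcal/mol: by so much this step's barrier moves from B3LYP/def2-SVP, 36.9 kcal/mol, to B3LYP-D3(BJ)/def2-SVP, 36.1 kcal/mol. Over 289 steps of the class, computed alike, that change has a median of -0.3 kcal/mol; its middle eight tenths run from -0.8 kcal/mol to +0.1 kcal/mol: this step lies at the lower edge of that span. A small median move, -0.3 kcal/mol: the allowance is what to mind; for a next step computed alike expect the barrier at B3LYP-D3(BJ)/def2-SVP within 0.5 kcal/mol of its barrier at B3LYP/def2-SVP plus the class's median: in the class itself that held for eight of ten or more of the steps. 0.8 kcal/mol is this step's miss with nothing added, 0.5 kcal/mol its miss with the median added (36.9 kcal/mol gives 36.6 kcal/mol, against 36.1 kcal/mol at B3LYP-D3(BJ)/def2-SVP); the second is within the allowance. This step is one of the 289 steps counted.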